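`C[C:1]1=[C:3](c2cccc(F)c2)[C@@H:5]2CC[C@H:8]1[C:7]2=[O:6]>>C[C:1]1=[CH:8]CC[CH:5]=[C:3]1c1cccc(F)c1.[C-:7]#[O+:6]`

`C[C:1]1=[C:3](C=O)[C@H:5]2CC[C@@H:8]1[C:7]2=[O:6]>>C[C:1]1=[CH:8]CC[CH:5]=[C:3]1C=O.[C-:7]#[O+:6]`

Taken from left to right as drawn, the one reaction is a cheletropic loss of carbon monoxide from a cyclic ketone to a diene and so is the other.

The single change between the two structures stands on C3: the 3-fluorophenyl member bears a 3-fluorophenyl ring there, bonded through a ring carbon, and the formyl member bears a formyl group, bonded through its carbonyl carbon. The left-hand side of each reaction is one molecule, a bicyclic ketone: a six-membered carbon ring with one double bond, in which two opposite ring atoms are bridged by a carbonyl group. The right-hand side is two molecules: a six-membered carbon ring with two double bonds joined by one single bond, and carbon monoxide. The two members share the same changes of bonding between the two sides. C5-C7 and C8-C7 break, and C7 keeps a bond to O6 alone. C7-O6, drawn double on the left-hand side, is drawn triple on the right-hand side. C5-C3 rises to a double bond, and so does C1-C8, while C3-C1 drops to a single bond. The changed group thus sits on an atom whose bonds change: on the left-hand side C3 is doubly bonded to C1, and on the right-hand side it is doubly bonded to C5. C5, next to C3, is one of the two carbons that lose their bond to C7; C8, the other, is separated from C3 by C1.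

Both reaction energies are defined alike: the difference between the separate, relaxed molecules of the two sides, with the left-hand side subtracted; the structures of reactants and products were optimised once, in the gas phase, and both media use them; lower means more negative or less positive, and a lower member is named only where the two differ by more than 1.0 kcal/mol; the level B3LYP-D3(BJ)/def2-SVP and electronic energy are common to the four reaction energies.

The reaction energies in the gas phase are 14.1 kcal/mol (the 3-fluorophenyl member) and 12.1 kcal/mol (the formyl member): a difference of 2.0 kcal/mol, and the formyl member lies lower.

Taken in a conductor-like polarizable continuum model of acetonitrile, the reaction energy is 16.6 kcal/mol in the 3-fluorophenyl member's case and 15.0 kcal/mol in the formyl member's: a difference of 1.6 kcal/mol, and the formyl member lies lower.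

The formyl member's reaction energy less the 3-fluorophenyl member's equals the energy of an exchange on paper, in which the formyl member's reaction runs forwards and the 3-fluorophenyl member's backwards.

As the medium changes, the 3-fluorophenyl member's reaction energy shifts by +2.5 kcal/mol, the formyl member's by +2.9 kcal/mol; the difference was -2.0 kcal/mol and becomes -1.6 kcal/mol: a change of 0.4 kcal/mol.

For this class the count runs over 320 pairs, which draw on 264 reactions: signs aside, the median is 2.3 kcal/mol for a reaction energy's shift and 0.4 kcal/mol for a difference's change, and 0.9 kcal/mol bounds the change in eight pairs out of ten; for the 192 pairs that can be ranked in the gas phase, the ranking in the conductor-like model of acetonitrile is the same in 175, reversed in none and too close to call in 17; this pair was itself counted.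

If the pair is a new one of this class, the difference in the gas phase serves as the estimate in the conductor-like model of acetonitrile, to within 0.9 kcal/mol eight times out of ten; of the 192 ranked pairs the ranking survives in 175; single reaction energies are shifted at least twice as much, 2.3 kcal/mol against 0.4 kcal/mol in the median; the accuracy of the continuum model is not what these counts test.

Held against that rule, this pair's difference changes by 0.4 kcal/mol, within the rule's 0.9 kcal/mol; the ranking is the same both times: the formyl member lies lower in the gas phase and in the conductor-like model of acetonitrile.

How often such an estimate holds was counted on some computed cases of the class; for further cases it may hold less often.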